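`O=[C:7]=[C:1](F)F.FC(F)(F)[C:6]#[C:3]Oc1ccccc1`

Two fluorine atoms sit on C1 of the one reactant, a phenoxy group on C3 and a trifluoromethyl group on C6 of the other, in the reaction `O=[C:7]=[C:1](F)F.FC(F)(F)[C:6]#[C:3]Oc1ccccc1>>O=[C:7]1[C:1](F)(F)[C:3](Oc2ccccc2)=[C:6]1C(F)(F)F`. As drawn, from left to right, this step is a [2+2] cycloaddition of a ketene with an alkyne to a cyclobutenone. On the left stands the ketene `O=[C:7]=[C:1](F)F`, in which C7 carries the oxygen atom by a double bond and is joined to C1 by a second double bond. Neither C1 nor C7 bears hydrogen. Beside it stands the alkyne `FC(F)(F)[C:6]#[C:3]Oc1ccccc1`, an ether whose oxygen links C3 to a benzene ring; C3 and C6 are the two ends of the triple bond, and neither of them bears hydrogen either. On the right stands the cyclobutenone `O=[C:7]1[C:1](F)(F)[C:3](Oc2ccccc2)=[C:6]1C(F)(F)F`, whose four-membered ring is made of carbon atoms alone. Two bonds form, C1-C3 and C7-C6, and none breaks. C1-C7 drops to a single bond. C6-C3 drops to a double bond, the one double bond inside the ring. C1 now has four single bonds, two of them to fluorine and two to the ring carbons C7 and C3. C7 is a ring ketone carbon with C1 and C6 as its neighbours. Across the ring, the C3 that bears the phenoxy group is bonded to the difluorinated C1, and the C6 that bears the trifluoromethyl group is bonded to the carbonyl carbon C7. Reaction energies are differences between the separate, relaxed molecules of the two sides; the two levels differ in how the energy is computed, not in the structures: the geometries are those of B3LYP-D3(BJ)/def2-SVP; the comparison is of electronic energies in the gas phase. The reaction energy of this step is -83.7 kcal/mol at B3LYP-D3(BJ)/def2-SVP, -77.2 kcal/mol at B3LYP-D3(BJ)/def2-TZVP; the shift is +6.5 kcal/mol. Within the class, over 108 counted steps, the same change of level shifts the reaction energy by +7.3 kcal/mol in the median, by +6.0 kcal/mol to +9.0 kcal/mol in eight of ten; this step is among those counted and lies inside that span. As to a further step of the class, the estimate of the reaction energy at B3LYP-D3(BJ)/def2-TZVP is the value at B3LYP-D3(BJ)/def2-SVP plus 7.3 kcal/mol, give or take 1.7 kcal/mol, as far as that span reaches from the median; the margin tells how well the one level can stand in for the other in this class, not how accurate either is. On this step: -83.7 kcal/mol plus 7.3 kcal/mol gives -76.4 kcal/mol; the value computed at B3LYP-D3(BJ)/def2-TZVP is -77.2 kcal/mol, a gap of 0.8 kcal/mol, inside the margin; without the median shift the two values lie 6.5 kcal/mol apart. This step's reaction energy is better taken from ωB97M-V/def2-TZVP, which on the same geometries gives -84.3 kcal/mol.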